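In `CCC[CH2:7][OH:6].COC[C:8](C)=[O:3]>>CCC[CH:7]=[O:6].COC[C@@H:8](C)[OH:3]`, C7 carries a propyl chain, the hydroxyl oxygen O6 and the hydrogen H7, while the carbonyl carbon C8 carries a methyl group and a methoxymethyl group. As drawn, from left to right, this step is an uncatalysed transfer of two hydrogens from an alcohol to a carbonyl group. Which bonds have to change? H7-C7 and O6-H6 break, H7-C8 and H6-O3 form, C7-O6 rises to a double bond and C8-O3 drops to a single bond.

How high should such a step be? The forecaster reasoned that no metal or acid was present to polarize the carbonyl and hold the two oxygens together. It reasoned that the hydride would leave a weakly activated carbinol carbon. The forecaster judged that only alkyl groups and oxygen lone pairs would stabilize the developing charges, so it expected a barrier of the kind such thermal gas-phase transfers would have. And the balance of the step? The forecaster reasoned that a ketone carbonyl with two alkyl substituents would be better stabilized than an aldehyde carbonyl with one. It concluded that this direction would run uphill. It expected the ether oxygen and the methoxymethyl group to offset part of this.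

Before any number can mean anything, its terms must be fixed. Unless something else is named, barriers are counted from the separated molecules and given in electronic energy, in the gas phase, at ωB97M-V/def2-TZVP//B3LYP-D3(BJ)/def2-SVP. The saddle point stands at a 27.7 kcal/mol barrier in electronic energy above the separated molecules at ωB97M-V/def2-TZVP//B3LYP-D3(BJ)/def2-SVP in the gas phase. The blind forecast of 42.0 kcal/mol for the barrier in electronic energy above the separated molecules at ωB97M-V/def2-TZVP//B3LYP-D3(BJ)/def2-SVP in the gas phase lies 14.3 kcal/mol over the calculated value.

But is bare electronic energy the right quantity to quote? Adding zero-point energy leaves a 25.0 kcal/mol barrier in electronic energy with zero-point energy above the separated molecules at ωB97M-V/def2-TZVP//B3LYP-D3(BJ)/def2-SVP in the gas phase. Enthalpy comes next, with a 24.3 kcal/mol barrier in enthalpy above the separated molecules at ωB97M-V/def2-TZVP//B3LYP-D3(BJ)/def2-SVP in the gas phase. In free energy the calculation reaches a 37.7 kcal/mol barrier in free energy (harmonic, 1 atm) above the separated molecules at ωB97M-V/def2-TZVP//B3LYP-D3(BJ)/def2-SVP in the gas phase. The barrier, counted from the separated molecules, rises by 10.0 kcal/mol when free energy (harmonic, 1 atm) takes the place of electronic energy at B3LYP-D3(BJ)/def2-SVP in the gas phase.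

How much of that depends on the softest vibrations? The treatment of low modes after Grimme places each vibration's entropy between that of a harmonic oscillator and that of a free rotor, closer to the rotor the softer the vibration, while zero-point energy and enthalpy stay harmonic. That treatment brings a 38.5 kcal/mol barrier in free energy (low modes after Grimme, 1 atm) above the separated molecules at ωB97M-V/def2-TZVP//B3LYP-D3(BJ)/def2-SVP in the gas phase. And the standard state? A change of it brings a 35.8 kcal/mol barrier in free energy (harmonic, 1 M) above the separated molecules at ωB97M-V/def2-TZVP//B3LYP-D3(BJ)/def2-SVP in the gas phase. With the low modes after Grimme, the same change brings a 36.6 kcal/mol barrier in free energy (low modes after Grimme, 1 M) above the separated molecules at ωB97M-V/def2-TZVP//B3LYP-D3(BJ)/def2-SVP in the gas phase.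

From where is the climb counted? Starting at the complex of the two partners, the calculation has a 35.1 kcal/mol barrier in electronic energy above the complex of the two partners at ωB97M-V/def2-TZVP//B3LYP-D3(BJ)/def2-SVP in the gas phase. From that complex, the low-mode treatment yields a 32.7 kcal/mol barrier in free energy (low modes after Grimme, 1 atm) above the complex of the two partners at ωB97M-V/def2-TZVP//B3LYP-D3(BJ)/def2-SVP in the gas phase. Counted from the complex of the two partners the barrier in electronic energy at B3LYP-D3(BJ)/def2-SVP in the gas phase is 11.4 kcal/mol higher than counted from the separated molecules. The depth of the complex is no sharp number here: in a double-zeta basis close partners borrow each other's basis functions, and that lowers both the complex and the transition state by a few kcal/mol against the separated molecules.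

Where does the step lead? The path has a reaction energy of 1.7 kcal/mol in electronic energy between the minima at the two ends of the path at ωB97M-V/def2-TZVP//B3LYP-D3(BJ)/def2-SVP in the gas phase. The path also shows a reaction energy of 2.5 kcal/mol in electronic energy between the minima at the two ends of the path at B3LYP-D3(BJ)/def2-SVP in the gas phase. The step has a reaction energy of -0.7 kcal/mol in electronic energy between the separate, relaxed molecules of the two sides at ωB97M-V/def2-TZVP//B3LYP-D3(BJ)/def2-SVP in the gas phase. The blind forecast of 3.0 kcal/mol for the reaction energy in electronic energy between the separate, relaxed molecules of the two sides at ωB97M-V/def2-TZVP//B3LYP-D3(BJ)/def2-SVP in the gas phase lies 3.7 kcal/mol over the calculated value.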